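`[H]/N=C/[C:1](=C)[C:2](=C)/[C-:3]=[O+:4]/[H]`

Student: If I see only the two drawn structures of this rearrangement, how high a barrier and what kind of transition state would I forecast, and how does the calculation compare?

Tutor: Let us follow somebody who tried just that. On seeing the reactant, the forecaster thought of a carbene at C3 that carries a hydroxyl group. The forecaster reasoned that the oxygen would feed a lone pair into the empty orbital at C3, and that this should make the carbene reluctant to rearrange.

Here is what the drawing itself tells us. The reactant is `[H]/N=C/[C:1](=C)[C:2](=C)/[C-:3]=[O+:4]/[H]` and the product is `[H]/N=C/[C:1](=C)[C:3]([OH:4])=[C:2]=C`. In the reactant C1 is bonded to C2, and C2 is bonded to C3, which bears O4. In the product C1 is bonded to C3. Two events are therefore needed: C3-C1 forms and C2-C1 breaks. C1 carries a methylidene group and an iminomethyl group in both structures, and C2 keeps its own methylidene group. In the product C2 stands in the middle of two cumulated double bonds.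

Now the rest of the forecast. The forecaster argued that an alkenyl carbon such as the migrating one should move readily, because its pi system could bridge both centres on the way. Against this, the forecaster reasoned that the oxygen donation would partly fill the orbital that should receive the migrating carbon. Weighing the two effects, the forecaster expected a barrier of intermediate height. For the geometry, the forecaster pictured a bridged arrangement of three carbon atoms. It expected both changing bonds to be stretched, and it expected the breaking bond to be the shorter of the two. As to position along the path, the forecaster expected a central transition state.

That is all one gets from the structures. Next we go through the computed saddle point item by item, geometry before energy.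

C1, C2 and C3 make up a ring of three atoms at the saddle point, and O4 sits outside that ring. Begin with the new bond. The optimised saddle point has C3-C1 measuring 1.69 Å at the transition state, and the same bond ends as C3-C1 measuring 1.48 Å at the product end of the path. The blind forecast of 1.98 Å for C3-C1 at the transition state was 0.29 Å too long.

Turn to the old bond. It starts as C2-C1 measuring 1.49 Å at the reactant end of the path, and the calculation finds C2-C1 measuring 1.66 Å at the transition state. On this distance, the forecast of 1.82 Å for C2-C1 was 0.16 Å too long.

Lengths are one gauge of how far the shift has gone, and bond orders are another. A word on terms: by bond order is meant the Wiberg bond order in the IAO basis, by charge the IAO charge, at B3LYP-D3(BJ)/def2-SVP. In these terms the saddle point shows C3-C1 with a bond order of 0.61 at the transition state and C2-C1 with a bond order of 0.64. The two bonds that only change order can be read the same way, with C3-O4 with a bond order of 1.13 and C3-C2 with a bond order of 1.39. Expressed as progress, C3-C1 has covered 58% of the way to its product bond order, while C2-C1 has covered 37% of the way to its product bond order. C3-C1 is further along than C2-C1 at the transition state. On average the two forming and breaking bonds stand at 48% of their change in bond order at the transition state, and the computed bond orders give a synchronicity of 0.78 at the transition state. The path has a single stage. As for where the saddle point lies, the blind forecast that the transition state would be central holds: this is a central transition state.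

You also asked about the energy. One convention is needed beforehand: unless something else is named, an energy here is an electronic energy at ωB97M-V/def2-TZVP on geometries from B3LYP-D3(BJ)/def2-SVP in the gas phase, and a barrier is counted from the minimum at the reactant end of the path. For the step as a whole, the two minima are linked by a reaction energy of -23.4 kcal/mol in electronic energy between the minima at the two ends of the path at ωB97M-V/def2-TZVP//B3LYP-D3(BJ)/def2-SVP in the gas phase. The climb to the saddle point comes out as a 33.7 kcal/mol barrier in electronic energy above the minimum at the reactant end of the path at ωB97M-V/def2-TZVP//B3LYP-D3(BJ)/def2-SVP in the gas phase. The blind forecast of 21.0 kcal/mol for the barrier in electronic energy above the minimum at the reactant end of the path at ωB97M-V/def2-TZVP//B3LYP-D3(BJ)/def2-SVP in the gas phase was 12.7 kcal/mol too low.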